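A: Start from the drawing, `CCC(=O)/[CH:9]=[CH:1]/[O:5][CH2:2]/[CH:7]=[CH:3]/C`. O5 is an ether oxygen between two carbons: the vinyl carbon C1 and the methylene carbon C2. C1 is double-bonded to C9, and C9 carries the ethyl ketone group. On the other arm C2 is joined to C7, C7 is double-bonded to C3, and C3 bears a methyl group.

B: So the chain runs C9, C1, O5, C2, C7, C3. Which ends meet?

A: The two outer ones. C9-C3 forms and O5-C2 breaks. In the same step C9-C1 drops to a single bond and C1-O5 rises to a double bond, which leaves an aldehyde at C1. C7-C3 drops to a single bond and C2-C7 rises to a double bond, which leaves a terminal vinyl group. The product is `CCC(=O)[C@@H:9]([C@@H:3](C)[CH:7]=[CH2:2])[CH:1]=[O:5]`, with two new stereocentres, C9 and C3.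

B: And the shape at the saddle point?

A: The reacting atoms form a ring of six atoms there, a boat, with the ketone carbonyl group s-cis to the reacting C9-C1 double bond. The geometries were optimised at B3LYP-D3(BJ)/def2-SVP in the gas phase; the other three levels are single points on them.

B: Then my questions are these. How high is the barrier at the level of the geometries? What does each of the other levels do to that number? Before any energy, give me the convention.

A: Throughout, barriers are counted from the reactant at its lowest located minimum; unless something else is named they are given in electronic energy, in the gas phase, at B3LYP-D3(BJ)/def2-SVP. I take the shifts in the order of the level names, beginning with the same functional and the triple-zeta basis set: going from B3LYP-D3(BJ)/def2-SVP to B3LYP-D3(BJ)/def2-TZVP//B3LYP-D3(BJ)/def2-SVP, in electronic energy in the gas phase, lowers the barrier, counted from the reactant at its lowest located minimum, by 2.3 kcal/mol.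

B: Next the other functional with the starting basis set.

A: There, going from B3LYP-D3(BJ)/def2-SVP to ωB97X-D/def2-SVP//B3LYP-D3(BJ)/def2-SVP, in electronic energy in the gas phase, raises the barrier, counted from the reactant at its lowest located minimum, by 7.7 kcal/mol.

B: And with both changed?

A: In that case, going from B3LYP-D3(BJ)/def2-SVP to ωB97X-D/def2-TZVP//B3LYP-D3(BJ)/def2-SVP, in electronic energy in the gas phase, raises the barrier, counted from the reactant at its lowest located minimum, by 5.5 kcal/mol.

B: Now the barriers themselves, in the same order.

A: For this rearrangement, on the geometries optimised at B3LYP-D3(BJ)/def2-SVP, the saddle point's and those of the minima on both sides, the barrier in electronic energy above the reactant at its lowest located minimum in the gas phase comes to 31.2 kcal/mol at B3LYP-D3(BJ)/def2-SVP, 28.8 kcal/mol at B3LYP-D3(BJ)/def2-TZVP, 38.8 kcal/mol at ωB97X-D/def2-SVP and 36.7 kcal/mol at ωB97X-D/def2-TZVP.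

B: What of the reaction energies? The starting level to begin with.

A: The calculation finds a -7.5 kcal/mol reaction energy in electronic energy between the separate, relaxed molecules of the two sides at B3LYP-D3(BJ)/def2-SVP in the gas phase. Beside it stands a -8.6 kcal/mol reaction energy in electronic energy between the separate, relaxed molecules of the two sides at B3LYP-D3(BJ)/def2-TZVP//B3LYP-D3(BJ)/def2-SVP in the gas phase.

B: And the remaining two levels?

A: They yield a -9.6 kcal/mol reaction energy in electronic energy between the separate, relaxed molecules of the two sides at ωB97X-D/def2-SVP//B3LYP-D3(BJ)/def2-SVP in the gas phase and a -10.5 kcal/mol reaction energy in electronic energy between the separate, relaxed molecules of the two sides at ωB97X-D/def2-TZVP//B3LYP-D3(BJ)/def2-SVP in the gas phase.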